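Let us put the reaction on the board and read the groups before anything else: `COc1cccc([C@H:5]([CH:9]=[CH2:6])[S:7][C:1]#[N:4])c1>>COc1cccc(/[CH:5]=[CH:9]/[CH2:6][N:4]=[C:1]=[S:7])c1`. C5 carries S7 of the thiocyanate, the vinyl carbon C9 and a 3-methoxyphenyl ring. In the partner compound, `C1CCC([C@@H:5]([CH:9]=[CH2:6])[S:7][C:1]#[N:4])C1`, a cyclopentyl ring stands on that same carbon, and the rest of the drawing stays as it was. We see N4-C6 form as a new bond and S7-C5 break. C5-C9 rises to a double bond, C9-C6 drops to a single bond, C1-N4 drops from a triple to a double bond, and C1-S7 rises to a double bond. The reacting atoms form a ring of six atoms. Our one change therefore sits directly on C5, an atom that loses a bond.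

What should that change do? The forecaster reasoned that the sulfur end would pull electron density away and leave a share of positive character on C5. It reasoned that an aryl ring would conjugate with the developing C5-C9 double bond and would spread that charge. The forecaster judged that a methoxy group meta to the attachment point would add only a mild inductive pull. The forecaster expected the cyclopentyl ring to give only slight help through its ring bonds. The forecaster expected the 3-methoxyphenyl member to have the lower barrier, and it guessed a size for the gap.

The level is ωB97M-V/def2-TZVP//B3LYP-D3(BJ)/def2-SVP in the gas phase and the energies are given in electronic energy, unless something else is named; a barrier is counted from the reactant at its lowest located minimum. On the ordering of the two members, the blind forecast that the 3-methoxyphenyl member would have the lower barrier holds: the barrier in electronic energy above the reactant at its lowest located minimum at ωB97M-V/def2-TZVP//B3LYP-D3(BJ)/def2-SVP in the gas phase for the 3-methoxyphenyl member, 22.8 kcal/mol, is lower than that for the cyclopentyl member, 24.8 kcal/mol. The blind forecast of 3.0 kcal/mol for the gap by which the 3-methoxyphenyl member would lie below the other, both barriers taken in electronic energy above the reactant at its lowest located minimum at ωB97M-V/def2-TZVP//B3LYP-D3(BJ)/def2-SVP in the gas phase, came out 1.0 kcal/mol too large, which counts as a hit. Going from the cyclopentyl ring to the aryl ring on C5, the barrier in electronic energy above the reactant at its lowest located minimum at ωB97M-V/def2-TZVP//B3LYP-D3(BJ)/def2-SVP in the gas phase of the 3-methoxyphenyl member lies 2.0 kcal/mol below that of the cyclopentyl member.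

Now we look at the two saddle points, starting at the carbon that carries the group. Bond orders are Wiberg bond orders in the IAO basis, at B3LYP-D3(BJ)/def2-SVP. The optimised structure of the aryl compound shows lengths of 2.24 Å for N4-C6 and 2.69 Å for S7-C5 at the transition state of the 3-methoxyphenyl member. The cyclopentyl compound has lengths of 2.18 Å for N4-C6 and 2.66 Å for S7-C5 at the transition state of the cyclopentyl member. The two members are about the same in the S7-C5 distance, the share of its change in bond order that N4-C6 has made and the share of its change in bond order that S7-C5 has made, all at the transition state. Inside each member, S7-C5 is further along than N4-C6 at the transition state of the 3-methoxyphenyl member, and S7-C5 is further along than N4-C6 at the transition state of the cyclopentyl member. Along the path, the transition state is central in both members. At the end of the step, the reaction energy in electronic energy between the reactant and the product, each at its lowest located minimum at ωB97M-V/def2-TZVP//B3LYP-D3(BJ)/def2-SVP in the gas phase for the 3-methoxyphenyl member, -7.1 kcal/mol, is lower than that for the cyclopentyl member, -4.4 kcal/mol.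

We come back to the forming bond at the other end of the ring. For this contact, N4-C6 at the transition state of the 3-methoxyphenyl member, 2.24 Å, is longer than that bond at the transition state of the cyclopentyl member, 2.18 Å. Does the N4-C6 distance at the transition state go along with the barrier here?

In this pair the lower barrier in electronic energy above the reactant at its lowest located minimum at ωB97M-V/def2-TZVP//B3LYP-D3(BJ)/def2-SVP in the gas phase goes with the longer N4-C6 distance at the transition state.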